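Start with the groups that sit on and next to the reacting atoms in this reaction: `CO[C:4](=[O:5])[N-:6][N+:3]#[C:1]C1CC1>>CO[c:4]1[o:5][c:1](C2CC2)[n:3][n:6]1`. The step drawn here, read from left to right, is a ring closure of an N-acyl nitrile imine to a 1,3,4-oxadiazole. The ring closes through the carbonyl oxygen of the alkoxycarbonyl group on nitrogen, not through that group's alkoxy oxygen. What sits on C1? A cyclopropyl group, and a triple bond joins C1 to N3, which carries the formal positive charge. What stands next to N3? That is N6, with the formal negative charge, and N6 is bonded to C4 of the carbonyl group. C4 bears the methoxy group and the carbonyl oxygen O5. Which bond is new? C1-O5 forms, and it joins the two ends of the chain C1, N3, N6, C4, O5. What happens to the bonds along that chain? With the ring drawn in alternating single and double bonds, C4-O5 drops to a single bond, N6-C4 rises to a double bond, and the triple bond C1-N3 becomes a double bond. The product, `COc1nnc(C2CC2)o1`, has a ring of five atoms and carries no formal charges. No structure was relaxed in a solvent model: each such model acts on the gas-phase geometries as they are; the barriers told here are electronic energies, all at B3LYP-D3(BJ)/def2-SVP; as its zero a barrier has the reactant at its lowest located minimum. This step's barrier stands at 10.1 kcal/mol in the gas phase and at 11.6 kcal/mol in a conductor-like polarizable continuum model of acetonitrile, a shift of +1.5 kcal/mol with the change of medium. In the class as counted, 134 steps, the barrier shifts by a median of +1.5 kcal/mol, in eight of ten steps by +0.6 kcal/mol to +1.9 kcal/mol; this step, itself counted, lies within that span. If a further step of this class is in question, to get the barrier in the conductor-like model of acetonitrile, add 1.5 kcal/mol to the one in the gas phase; the margin on that is 0.9 kcal/mol (so far does the span reach from its median); what the margin covers is the shift's spread among the counted steps, not a model's error; at 0.9 kcal/mol the margin is over half of the median's 1.5 kcal/mol: the rule says which way the barrier shifts rather than how far. Put to this step, the rule gives 10.1 kcal/mol plus 1.5 kcal/mol, or 11.6 kcal/mol: to the tenth the barrier computed in the conductor-like model of acetonitrile; the barrier in the gas phase, left as it is, lies 1.5 kcal/mol from the value computed in the conductor-like model of acetonitrile.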